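Look at what sits on the reacting atoms in `FC(F)(F)[C:5]([C@H:6](c1ccccc1)[CH2:1][CH:7]=[CH2:2])=[CH2:8]>>FC(F)(F)/[C:5](=[CH:6]\c1ccccc1)[CH2:8][CH2:2][CH:7]=[CH2:1]`. C6 carries the phenyl ring and one hydrogen, and as drawn it is a stereocentre. Next to it stands C5, which carries the trifluoromethyl group and is doubly bonded to the methylene end C8. On its other side C6 is bonded to C1, a methylene group, and C1 is bonded to C7, which is doubly bonded to the methylene end C2. Now count along the chain: C8, C5, C6, C1, C7, C2. That makes six carbons, with a double bond at each end of the chain and C1-C6 as its middle bond. Notice that neither substituent sits on C2 or C8, the two ends that have to meet: both are plain methylene ends.

Now go to the right-hand side. C6 still carries the phenyl ring, but it is now doubly bonded to C5, and C5 keeps the trifluoromethyl group. So the phenyl ring has moved from a saturated carbon onto a carbon of a double bond. C8 is now a methylene group bonded to C2, and the other double bond lies between C7 and C1.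

As drawn, from left to right, this step is a Cope rearrangement.

Which bonds must change? C2-C8 forms and C1-C6 breaks. C7-C1 rises to a double bond, and so does C6-C5, while C2-C7 drops to a single bond and C5-C8 drops to a single bond. At the transition state the six reacting atoms form a ring, and the calculation has that ring as a chair.

What would you expect from these structures alone? The forecaster reasoned that the C6-C5 double bond would be conjugated with the phenyl ring, so the step should release energy. From that gain the transition state should come early, before the midpoint of the path. The forecaster argued that the phenyl group on C6 would ease the loss of the bond at that carbon, and that cleavage of C1-C6 would therefore run ahead of formation of C2-C8. The forecaster reasoned that the phenyl group should bring the barrier below that of an unsubstituted chair, and that the trifluoromethyl group on C5 would give part of that back. The forecaster expected one transition state with no intermediate on the way, so that the path should run in one stage.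

Now let the calculation answer. Barriers are counted from the minimum at the reactant end of the path; unless something else is named they are given in electronic energy, in the gas phase, at B3LYP-D3(BJ)/def2-SVP. By bond order is meant the Wiberg bond order in the IAO basis, by charge the IAO charge.

Keep your eye on two bonds, the one being made and the one being lost. Where do they stand near the top of the path? 50% into the stretch of the path in which the bonds change, the electronic energy at B3LYP-D3(BJ)/def2-SVP in the gas phase stands at 27.5 kcal/mol above the minimum at the reactant end of the path; C2-C8 is 2.14 Å long (bond order 0.41), C1-C6 is 2.06 Å long (0.50).

How high is the top itself? The calculation finds a 27.6 kcal/mol barrier in electronic energy above the minimum at the reactant end of the path at B3LYP-D3(BJ)/def2-SVP in the gas phase. Beside it stands a 34.3 kcal/mol barrier in electronic energy above the minimum at the reactant end of the path at ωB97M-V/def2-TZVP//B3LYP-D3(BJ)/def2-SVP in the gas phase. On the height, the blind forecast of 30.0 kcal/mol for the barrier in electronic energy above the minimum at the reactant end of the path at B3LYP-D3(BJ)/def2-SVP in the gas phase was 2.4 kcal/mol too high.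

Where on the stretch does the top lie? The transition state lies at 51% of the stretch of the path in which the bonds change. As for its position, the blind forecast that the transition state would be early does not hold: judged by how far the bond changes have come, the transition state is central.

Do the two bonds change together or one after the other? Read each bond on its own. C1-C6 is half changed at 51% of the stretch of the path in which the bonds change, and C2-C8 is half changed at 55% of that stretch. The blind forecast that C1-C6 would change before C2-C8 along the path stays open: the calculation does not settle it.

And the course of the path as a whole? The forecast that the path would run in one stage holds: along the path the bonds change in one stage.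

Go on past the top and look at the same two bonds once more. 99% into the stretch of the path in which the bonds change, the electronic energy at B3LYP-D3(BJ)/def2-SVP in the gas phase stands at 5.5 kcal/mol above the minimum at the reactant end of the path; C2-C8 is 1.59 Å long (bond order 0.94), C1-C6 is 2.55 Å long (0.06). At 99% of that stretch the path is not yet at its end: the energy there lies 9.2 kcal/mol above the minimum at the product end of the path. The calculation gives a reaction energy in electronic energy between the minima at the two ends of the path at B3LYP-D3(BJ)/def2-SVP in the gas phase that comes to -3.7 kcal/mol.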